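A: Which bonds have to be made and broken in `c1cc([C:8]2=[CH:3][CH2:1][CH2:7]2)co1>>c1cc([C:8]([CH:3]=[CH2:1])=[CH2:7])co1`, and how high is the barrier of this step?

B: The one bond to be broken is C7-C1. C7-C8 rises to a double bond, C3-C1 rises to a double bond, and C8-C3 drops to a single bond. No bond forms between two atoms that were unbonded in the reactant. The step drawn here, read from left to right, is an electrocyclic ring opening of a cyclobutene.

Let us read the reactant carefully. Its four-membered ring holds C8, C3, C1 and C7, and C7 is bonded back to C8. The one double bond of that ring lies between C8 and C3, and the other three ring bonds are drawn single. C8 bears no hydrogen. Its substituent is a furan ring, attached through a ring carbon that is not bonded to the furan oxygen. C3 bears one hydrogen and no other group. C1 and C7 are methylene carbons with two hydrogens each, and they are the neighbours joined by the bond that breaks. The furan ring carries no labels, and none of its bonds is among those that change.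

No atom enters or leaves, so reactant and product are isomers. What is new in the product is an open chain of four carbons with a double bond at each end: C7 and C1 are now terminal methylene ends, C3 keeps its hydrogen, and C8 bears the furan ring on the inner part of the chain.

Geometries from B3LYP-D3(BJ)/def2-SVP; on them electronic energies in the gas phase, barriers from the reactant at its lowest located minimum. -2.1 kcal/mol: by so much this step's barrier moves from B3LYP-D3(BJ)/def2-SVP, 36.1 kcal/mol, to B3LYP-D3(BJ)/def2-TZVP, 34.0 kcal/mol. Over 208 steps of the class, computed alike, that change has a median of -2.1 kcal/mol; its middle eight tenths run from -2.4 kcal/mol to -1.6 kcal/mol: this step lies inside that span. The barrier at B3LYP-D3(BJ)/def2-SVP with the class's median added came within 0.5 kcal/mol of the barrier at B3LYP-D3(BJ)/def2-TZVP in eight of ten or more of these steps: allow for as much on a next step of the class. On this step itself 36.1 kcal/mol with the median added gives 34.0 kcal/mol, 0.0 kcal/mol from the 34.0 kcal/mol at B3LYP-D3(BJ)/def2-TZVP: within that allowance.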